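`C=C/[CH:1]=[N+:2](/C)[CH2-:6].C/[CH:3]=[CH:8]\C(F)(F)F`

How does this pair of molecules become a five-membered ring, and how high is the barrier on the way?

Start with the ring of atoms in which the bonds change: C1, N2, C6, C8 and C3, five atoms in all, three from one partner and two from the other. The step as drawn is `C=C/[CH:1]=[N+:2](/C)[CH2-:6].C/[CH:3]=[CH:8]\C(F)(F)F>>C=C[C@H:1]1[N:2](C)[CH2:6][C@@H:8](C(F)(F)F)[C@H:3]1C`. The step drawn here, read from left to right, is a 1,3-dipolar cycloaddition of an azomethine ylide to an alkene.

Take the partners one at a time. In `C=C/[CH:1]=[N+:2](/C)[CH2-:6]` a chain of three atoms runs C1, N2, C6. C1 carries a vinyl group and is drawn doubly bonded to N2, which carries a methyl group and a formal positive charge. C6 is a methylene end with a formal negative charge. In `C/[CH:3]=[CH:8]\C(F)(F)F` the two alkene carbons are C3 and C8. C3 carries a methyl group, and C8 carries a trifluoromethyl group.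

Now read the other side of the arrow, `C=C[C@H:1]1[N:2](C)[CH2:6][C@@H:8](C(F)(F)F)[C@H:3]1C`. C1 is joined to C3 and C6 to C8, so a ring closes through N2. Two bonds form, C1-C3 and C6-C8. C1-N2 drops to a single bond, and C3-C8 drops to a single bond. The vinyl group stays on C1, the methyl group on C3 and the trifluoromethyl group on C8. The molecule is drawn with a formal charge on neither N2 nor C6, and C1, C3 and C8 are each drawn with a defined configuration. The transition state here is the exo one, the reference group being the methyl group on C3.

Now to the path, with two conventions to begin. Unless something else is named, an energy here is an electronic energy at B3LYP-D3(BJ)/def2-SVP in the gas phase and a barrier is counted from the complex of the two partners. The bond orders are of Wiberg's kind, in the IAO basis. The path runs in one stage.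

Look at the two pairs of atoms that are to be joined, C1 with C3 and C6 with C8. At 2% of the stretch of the path in which the bonds change, the electronic energy at B3LYP-D3(BJ)/def2-SVP in the gas phase is 1.1 kcal/mol above the complex of the two partners, with C1-C3 at 2.88 Å (bond order 0.08), C6-C8 at 2.72 Å (0.10).

Where does the transition state lie? The transition state lies at 33% of the stretch of the path in which the bonds change.

How high is it? In the calculation, the climb comes out as a barrier of 3.1 kcal/mol in electronic energy above the complex of the two partners at B3LYP-D3(BJ)/def2-SVP in the gas phase, beside a barrier of 4.0 kcal/mol in electronic energy above the complex of the two partners at ωB97M-V/def2-TZVP//B3LYP-D3(BJ)/def2-SVP in the gas phase.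

How far have the bond changes come at that transition state? Judged by how far the bond changes have come at the transition state, 24% on average (under 40% early, over 60% late), the transition state is early; the per cent of the stretch says where it lies on the way, which is another measure.

Now return to C1-C3 and C6-C8. At 75% of the stretch of the path in which the bonds change, the electronic energy at B3LYP-D3(BJ)/def2-SVP in the gas phase is 17.0 kcal/mol below the complex of the two partners, with C1-C3 at 2.07 Å (bond order 0.69), C6-C8 at 1.83 Å (0.80).

At 75% of that stretch the path is not yet at its end: the energy there lies 31.6 kcal/mol above the minimum at the product end of the path. The whole step comes with a -48.6 kcal/mol reaction energy in electronic energy between the minima at the two ends of the path at B3LYP-D3(BJ)/def2-SVP in the gas phase. For steps of this kind the more reliable ωB97M-V/def2-TZVP puts the reaction energy about 9 kcal/mol lower than B3LYP-D3(BJ)/def2-SVP does, which would make it about -58 kcal/mol for this step.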